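`F[C:7]([CH:8]=[CH2:6])=[CH2:5].C[N:4]=[O:1]>>C[N:4]1[CH2:6][CH:8]=[C:7](F)[CH2:5][O:1]1`

`C[C:7]([CH:8]=[CH2:6])=[CH2:5].C[N:4]=[O:1]>>C[C:7]1=[CH:8][CH2:6][N:4](C)[O:1][CH2:5]1`

The pair shown is made of two reactions of a single class: from left to right as drawn, a hetero-Diels-Alder reaction of a diene with a heterodienophile each time.

One group separates the two structures: the fluoro member has a fluorine atom on C7, and the methyl member has a methyl group there. The left-hand side of each reaction holds two molecules, the diene, with double bonds C7-C5 and C6-C8, and the heterodienophile, with its double bond N4-O1. The right-hand side holds one molecule, a six-membered ring of O1, N4, C6, C8, C7 and C5. Two new bonds stand in that ring, C6-N4 and C5-O1. No bond between two atoms is gone: C7-C5, C6-C8 and N4-O1 each drop to a single bond, and C8-C7 rises to a double bond. On both sides the changed group is bonded to C7, itself an atom whose bonds change. C7 stands next to C5, an end of the new bond C5-O1.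

Either member's reaction energy is a difference between the separate, relaxed molecules of the two sides: right-hand side less left-hand side; the same structures, those optimised in the gas phase, are used in both media; the reaction energies compared are electronic ones, from the single level B3LYP-D3(BJ)/def2-SVP; a difference of 1.0 kcal/mol or less is too close to call; above that, the lower reaction energy is the more negative or less positive one.

In the gas phase the fluoro member shows a reaction energy of -34.7 kcal/mol, the methyl member one of -37.2 kcal/mol, so that the methyl member lies 2.5 kcal/mol lower.

Taken in a conductor-like polarizable continuum model of acetonitrile, the reaction energy is -32.9 kcal/mol in the fluoro member's case and -35.8 kcal/mol in the methyl member's; the difference comes to 2.9 kcal/mol, and the lower value belongs to the methyl member.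

On paper, the methyl member's reaction forwards and the fluoro member's backwards add up to an exchange, whose energy is the methyl member's reaction energy less the fluoro member's.

Between the gas phase and the conductor-like model of acetonitrile the shifts in reaction energy are +1.8 kcal/mol for the fluoro member, +1.4 kcal/mol for the methyl member; the difference between the two changes by 0.4 kcal/mol, from -2.5 kcal/mol to -2.9 kcal/mol.

For 479 pairs from 470 reactions of the class, the median sizes are 2.1 kcal/mol for the shift of a reaction energy and 0.6 kcal/mol for the change of a difference; in eight pairs out of ten the change stays at 1.3 kcal/mol or less; a lower member is named in the gas phase in 337 pairs; in the conductor-like model of acetonitrile that member stays lower in 318, gives way in 1, and the call is too close in 18; this pair is part of that count.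

If the pair is a new one of this class, estimate the difference in the conductor-like model of acetonitrile by the one in the gas phase; eight times out of ten the two lie within 1.3 kcal/mol; of the 337 ranked pairs the ranking survives in 318; one reaction energy alone shifts by 2.1 kcal/mol in the median, at least double the 0.6 kcal/mol of a difference; the 1.3 kcal/mol reflects how the differences scatter, not how accurate the continuum model is.

In this pair the difference changes by 0.4 kcal/mol, within the rule's 1.3 kcal/mol; the methyl member stays the lower member, in the gas phase and in the conductor-like model of acetonitrile.

How often such an estimate holds was counted on some computed cases of the class; for further cases it may hold less often.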